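The forecaster had the two drawn structures, the list of bonds that change, and the method and medium to be used. It had no energy, no length and no bond order from the calculation.

What do the structures show? The reactant is `CC(=O)C(C)(C)NC(N)=O`, with labels `C[C:6](=O)[C:1](C)(C)N[C:7](N)=[O:9]`. C1 carries two methyl groups, the acetyl carbon C6 and a urea nitrogen. That nitrogen is bonded to C7, which carries an amino group and the oxygen O9. The product is `C[C:6](=O)[O:9][C:7]1(N)N[C:1]1(C)C`. In it C6 sits on O9 as an acetate, and C1, the nitrogen and C7 make a three-membered ring. On the way C1-C6 breaks. C6-O9 forms. C1-C7 forms. C7-O9 drops to a single bond.

How high did the forecaster think the barrier would be? The forecaster reasoned that C1-C6 is a plain carbon-carbon single bond with nothing built in to weaken it. It reasoned that the small ring of the product would be costly to make. The forecaster argued that the urea would give up its carbonyl and its amide conjugation, and that the new ester would not pay that back. The forecaster concluded that the product should lie well above the reactant and that the barrier should be very high.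

What did it picture at the saddle point? The forecaster inferred that a climb toward such a product should place the transition state late. It expected C1-C6 to be largely broken there and C6-O9 to be substantially formed.

Now to the computed geometry, beginning with the bond that breaks. The path starts with C1-C6 at 1.56 Å at the reactant end of the path. The optimised saddle point has C1-C6 at 2.58 Å at the transition state. On this separation, the forecast of 2.15 Å for C1-C6 came out 0.43 Å too short.

Where is the acetyl carbon relative to the oxygen? The reacting atoms C1, C6, O9 and C7 form a ring of four atoms at the saddle point. In that ring the calculation places C6-O9 at 1.46 Å, and the finished acetate has C6-O9 at 1.35 Å at the product end of the path. The blind forecast of 1.95 Å for C6-O9 at the transition state came out 0.49 Å too long.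

And the ring closure? The same structure shows C1-C7 at 2.08 Å, against C1-C7 at 1.50 Å at the product end of the path.

How far has each bond come? For this question, the bond orders are of Wiberg's kind, in the IAO basis and the charges are IAO charges, at B3LYP-D3(BJ)/def2-SVP. By that count C1-C6 has made 84% of its change in bond order at the transition state, and C6-O9 has made 73% of its change in bond order. For the ring-closing bond, C1-C7 has made 33% of its change in bond order. The comparison of the two forming bonds is direct: the bond order of C6-O9 at the transition state, 0.80, is larger than that of C1-C7, 0.30. The carbonyl of the urea appears as C7-O9 with a bond order of 1.02 at the transition state. As for the sequence, along the path C1-C6 changes before C1-C7, and along the path C6-O9 changes before C1-C7. The path runs in one stage.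

Where does the charge go? C1 begins with a charge of 0.11 e on C1 at the reactant end of the path and reaches the saddle point with a charge of -0.09 e on C1 at the transition state. C6 begins with a charge of 0.39 e on C6 at the reactant end of the path and has a charge of 0.51 e on C6 at the transition state.

Where on the path does the saddle point lie? On average the three forming and breaking bonds stand at 63% of their change in bond order. Regarding its position, the blind forecast that the transition state would be late holds: the saddle point is late.

What does the step cost? A word on conventions: what follows is electronic energy at M06-2X/def2-TZVP on geometries from B3LYP-D3(BJ)/def2-SVP in the gas phase wherever nothing else is named, with each barrier counted from the minimum at the reactant end of the path. The two ends of the path are separated by a 29.5 kcal/mol reaction energy in electronic energy between the minima at the two ends of the path at M06-2X/def2-TZVP//B3LYP-D3(BJ)/def2-SVP in the gas phase. The geometry method itself yields a barrier in electronic energy above the minimum at the reactant end of the path at B3LYP-D3(BJ)/def2-SVP in the gas phase that comes to 81.0 kcal/mol. A second method returns a barrier in electronic energy above the minimum at the reactant end of the path at ωB97M-V/def2-TZVP//B3LYP-D3(BJ)/def2-SVP in the gas phase that comes to 85.9 kcal/mol. The remaining method has a barrier in electronic energy above the minimum at the reactant end of the path at M06-2X/def2-TZVP//B3LYP-D3(BJ)/def2-SVP in the gas phase that comes to 85.2 kcal/mol. Against that number, the blind forecast of 70.0 kcal/mol for the barrier in electronic energy above the minimum at the reactant end of the path at M06-2X/def2-TZVP//B3LYP-D3(BJ)/def2-SVP in the gas phase came out 15.2 kcal/mol too low.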